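`COC(OC)[C:2]1=[C:6](C)[C:9](=O)[C:4](=[O:3])[O:5]1`

A: Start with the reactant as drawn, a five-membered ring. C2 carries the dimethoxymethyl group and is double-bonded to C6, which carries a methyl group. C9 is a ketone carbon that sits between C6 and C4. C4 carries the carbonyl oxygen O3 and is bonded to the ring oxygen O5, and O5 closes the ring back to C2.

B: And the step itself?

A: As drawn, it is `COC(OC)[C:2]1=[C:6](C)[C:9](=O)[C:4](=[O:3])[O:5]1>>COC(OC)[C:2]([C:6](C)=[C:9]=O)=[O:5].[C-:4]#[O+:3]`.

As drawn, from left to right, this step is a loss of carbon monoxide from a furan-2,3-dione to an alpha-oxoketene.

B: Which bonds have to change?

A: O5-C4 breaks and C4-C9 breaks, which frees C4 with O3 as carbon monoxide, drawn with a triple bond. In the fragment that remains, O5-C2 rises to a double bond, C6-C2 drops to a single bond and C9-C6 rises to a double bond. The organic product `COC(OC)[C:2](=[O:5])[C:6](C)=[C:9]=O` has C2 as a ketone carbon bonded to O5, with the dimethoxymethyl group still on it. C6 keeps its methyl group and stands next to the ketene carbon C9.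

B: Both breaking bonds end at C4. From the structures alone, would they go at once?

A: The forecaster reasoned that the two bonds were not equivalent and would part out of step. It reasoned that the ring oxygen should push electron density toward C2 and assist the cleavage of O5-C4. The forecaster expected the leaving carbon C4 to draw support from O3 and from conjugation through C9 and C6. It thought the oxygen should depart first, and that the C4-C9 bond would then slide apart as the ketene took shape.

B: Would that split the path into separate events?

A: The forecaster pictured one transition state and a single smooth descent, with no hidden intermediate region.

B: And the position of that transition state, and its height?

A: The forecaster assumed an overall change close to thermoneutral, and it concluded that the transition state should be central. It argued that the weak linkage between the two carbonyl carbons should bring the barrier down.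

B: Then let us walk the path. Where do the two bonds to C4 stand on the climb?

A: First the terms. Unless something else is named, an energy here is an electronic energy at B3LYP-D3(BJ)/def2-SVP in the gas phase, and a barrier is counted from the minimum at the reactant end of the path. The charges are IAO charges and the bond orders are of Wiberg's kind, in the IAO basis. Around C4, the calculation shows that at 24% of the stretch of the path in which the bonds change the electronic energy at B3LYP-D3(BJ)/def2-SVP in the gas phase is 22.0 kcal/mol above the minimum at the reactant end of the path, with O5-C4 at 1.81 Å (bond order 0.51), C4-C9 at 1.77 Å (0.69).

B: Do these two bonds change together, or does one go first?

A: The blind forecast that O5-C4 would change before C4-C9 along the path holds: along the path O5-C4 changes before C4-C9. O5-C4 reaches half of its change at 25% of the stretch of the path in which the bonds change, and C4-C9 reaches half of its change at 42% of that stretch.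

B: Where on that stretch does the transition state lie, and how high is it?

A: The transition state lies at 49% of that stretch. The calculation puts the climb to it at a 29.6 kcal/mol barrier in electronic energy above the minimum at the reactant end of the path at B3LYP-D3(BJ)/def2-SVP in the gas phase. Beside it stands a 30.1 kcal/mol barrier in electronic energy above the minimum at the reactant end of the path at ωB97M-V/def2-TZVP//B3LYP-D3(BJ)/def2-SVP in the gas phase. On the height, the blind forecast of 30.0 kcal/mol for the barrier in electronic energy above the minimum at the reactant end of the path at B3LYP-D3(BJ)/def2-SVP in the gas phase lies 0.4 kcal/mol over the calculated value and counts as a hit.

B: And its position?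

A: The blind forecast that the transition state would be central does not hold: judged by how far the bond changes have come, the transition state is late.

B: What about the profile as a whole?

A: Seen along its length, the forecast that the path would run in one stage holds: the path runs in one stage.

B: What remains of the two bonds to C4 beyond the saddle point?

A: Near the close of the stretch, the structure has this: at 99% of the stretch of the path in which the bonds change the electronic energy at B3LYP-D3(BJ)/def2-SVP in the gas phase is 24.5 kcal/mol above the minimum at the reactant end of the path, with O5-C4 at 2.49 Å (bond order 0.07), C4-C9 at 2.72 Å (0.04). The point at 99% of that stretch is not the path's end: its energy stands 6.1 kcal/mol above the minimum at the product end of the path. The calculation gives an 18.4 kcal/mol reaction energy in electronic energy between the minima at the two ends of the path at B3LYP-D3(BJ)/def2-SVP in the gas phase. At this level and between these minima, the step is more uphill than the nearly thermoneutral change that the forecaster assumed.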